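`O=[C:1]=[CH:7]Cl.C[Si](C)(C)CC[CH:5]=[O:3]`

Chlorine and one hydrogen sit on C7 of the ketene `O=[C:1]=[CH:7]Cl`; C7 is doubly bonded to C1, which carries no hydrogen and has a further double bond to an unlabelled oxygen. The partner `C[Si](C)(C)CC[CH:5]=[O:3]` is an aldehyde: C5 bears one hydrogen, a double bond to O3 and a chain of two methylene groups that ends in a trimethylsilyl group. These two molecules give `C[Si](C)(C)CC[C@H:5]1[C@H:7](Cl)[C:1](=O)[O:3]1`. As drawn, from left to right, this step is a [2+2] cycloaddition of a ketene with a carbonyl compound to a beta-lactone.

Four labelled atoms take part in the change: C1 and C7 from the ketene, C5 and O3 from the aldehyde. Two bonds form. C7-C5 joins the chlorine-bearing carbon of the ketene to the carbonyl carbon of the aldehyde. C1-O3 joins the other ketene carbon to the carbonyl oxygen. C7-C1 drops to a single bond. C5-O3 drops to a single bond. The unlabelled oxygen keeps its double bond to C1, and the chlorine atom, the hydrogens on C5 and C7 and the silicon-bearing chain stay on the atoms that carried them. Nothing leaves, and every atom of both reactants appears in the product.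

What is new in the product is a four-membered ring of C1, C7, C5 and O3. C1 is now a ring carbonyl carbon bonded to O3 and C7. C7 bears chlorine and hydrogen, C5 bears hydrogen and the chain, and O3 is the ring oxygen between C1 and C5. C5 and C7 are both stereocentres, each with its configuration specified as drawn.

Both barriers are electronic energies in the gas phase, counted from the separated molecules, on geometries from B3LYP-D3(BJ)/def2-SVP. This step's barrier is 11.9 kcal/mol at B3LYP-D3(BJ)/def2-SVP and 16.5 kcal/mol at ωB97M-V/def2-TZVP: it moves by +4.6 kcal/mol. That move has a median of +4.8 kcal/mol in its class (357 steps computed alike) and runs from +3.5 kcal/mol to +6.6 kcal/mol in eight of ten: this step lies inside that span. The barrier at B3LYP-D3(BJ)/def2-SVP with the class's median added came within 1.8 kcal/mol of the barrier at ωB97M-V/def2-TZVP in eight of ten or more of these steps: allow for as much on a next step of the class. Held against this step: the sum, 16.7 kcal/mol, lies 0.2 kcal/mol from the barrier at ωB97M-V/def2-TZVP, 16.5 kcal/mol: inside the allowance.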